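Question: what barrier and what reaction energy does this step have at each of six levels of theory, and what does each level do to the barrier?

In `[CH:7]#[N+:2][CH2-:4]`, C7 carries one hydrogen and is triple-bonded to N2, which bears the formal positive charge, while C4 is a methylene end with the formal negative charge. In `C/[CH:5]=[N:3]/C`, C5 carries a methyl group and a hydrogen and is double-bonded to N3, which carries a methyl group of its own. The product is `C[C@H:5]1[CH:7]=[N:2][CH2:4][N:3]1C`. C7-C5 and C4-N3 are the two bonds that form, C7-N2 drops to a double bond, and C5-N3 drops to a single bond. The ring of the product has five atoms: C5, C7, N2, C4 and N3. As drawn, from left to right, this step is a 1,3-dipolar cycloaddition of a nitrile ylide to an imine.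

The saddle point and the minima on both sides were optimised at B3LYP-D3(BJ)/def2-SVP, and every other level is a single point on those geometries. Energies are given in electronic energy at B3LYP-D3(BJ)/def2-SVP in the gas phase, unless something else is named, and a barrier is counted from the separated molecules. What does each of the five other levels do to the barrier of this step?

Two levels differ from the geometry's own in basis set alone. Set against B3LYP-D3(BJ)/def2-SVP, B3LYP-D3(BJ)/6-31G(d)//B3LYP-D3(BJ)/def2-SVP lowers the barrier, counted from the separated molecules, by 1.5 kcal/mol, both in electronic energy in the gas phase. The second of this pair comes next: set against B3LYP-D3(BJ)/def2-SVP, B3LYP-D3(BJ)/def2-TZVP//B3LYP-D3(BJ)/def2-SVP raises the barrier, counted from the separated molecules, by 1.6 kcal/mol, both in electronic energy in the gas phase.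

A second functional then enters, with two basis sets. Set against B3LYP-D3(BJ)/def2-SVP, M06-2X/6-311+G(d,p)//B3LYP-D3(BJ)/def2-SVP moves the barrier, counted from the separated molecules, by 0.6 kcal/mol, which counts as about the same, both in electronic energy in the gas phase. Its other basis set comes next: set against B3LYP-D3(BJ)/def2-SVP, M06-2X/6-31G(d)//B3LYP-D3(BJ)/def2-SVP moves the barrier, counted from the separated molecules, by 0.4 kcal/mol, which counts as about the same, both in electronic energy in the gas phase.

A third functional remains. Set against B3LYP-D3(BJ)/def2-SVP, ωB97X-D/def2-TZVP//B3LYP-D3(BJ)/def2-SVP raises the barrier, counted from the separated molecules, by 3.6 kcal/mol, both in electronic energy in the gas phase.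

And the barriers themselves, in that order of levels? The barrier in electronic energy above the separated molecules in the gas phase, always with the saddle point and the minima on both sides as optimised at B3LYP-D3(BJ)/def2-SVP, comes to 5.9 kcal/mol at B3LYP-D3(BJ)/def2-SVP, 4.4 kcal/mol at B3LYP-D3(BJ)/6-31G(d), 7.5 kcal/mol at B3LYP-D3(BJ)/def2-TZVP, 6.5 kcal/mol at M06-2X/6-311+G(d,p), 5.5 kcal/mol at M06-2X/6-31G(d) and 9.5 kcal/mol at ωB97X-D/def2-TZVP.

Now the reaction energies, in the same order of levels. The geometry's own level shows a reaction energy in electronic energy between the separate, relaxed molecules of the two sides at B3LYP-D3(BJ)/def2-SVP in the gas phase that comes to -59.9 kcal/mol. The series continues with a reaction energy in electronic energy between the separate, relaxed molecules of the two sides at B3LYP-D3(BJ)/6-31G(d)//B3LYP-D3(BJ)/def2-SVP in the gas phase that comes to -61.6 kcal/mol. Next stands a reaction energy in electronic energy between the separate, relaxed molecules of the two sides at B3LYP-D3(BJ)/def2-TZVP//B3LYP-D3(BJ)/def2-SVP in the gas phase that comes to -54.5 kcal/mol. Then comes a reaction energy in electronic energy between the separate, relaxed molecules of the two sides at M06-2X/6-311+G(d,p)//B3LYP-D3(BJ)/def2-SVP in the gas phase that comes to -64.7 kcal/mol. After that the calculation has a reaction energy in electronic energy between the separate, relaxed molecules of the two sides at M06-2X/6-31G(d)//B3LYP-D3(BJ)/def2-SVP in the gas phase that comes to -68.7 kcal/mol. The last entry is a reaction energy in electronic energy between the separate, relaxed molecules of the two sides at ωB97X-D/def2-TZVP//B3LYP-D3(BJ)/def2-SVP in the gas phase that comes to -63.6 kcal/mol.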